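I start at the reactant end of the path, with the two structures as drawn and nothing else in front of me. The whole step is `C1C[N+:1]([O-:4])=[CH:3]C1.CC[CH:6]=[S:2]>>CC[C@H:6]1[O:4][N:1]2CCC[C@@H:3]2[S:2]1`. The step drawn here, read from left to right, is a 1,3-dipolar cycloaddition of a nitrone to a thiocarbonyl group.

First the molecule on the left. It is a ring of five atoms: N1, C3 and three methylene groups. N1 carries a positive formal charge. O4 hangs on N1 and carries a negative formal charge. C3 is joined to N1 by a double bond and bears one hydrogen.

Now the molecule on the right. It is an open chain. C6 bears one hydrogen and an ethyl group, and S2 is joined to C6 by a double bond. At this end the drawing has no bond between the two molecules.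

Now the right side of the arrow. S2 is bonded to C3. O4 is bonded to C6. So two bonds must form: C3-S2 and O4-C6. The new ring has five atoms: C6, O4, N1, C3 and S2. It shares C3-N1 with the ring I began with, so the product has two rings. C3-N1 drops to a single bond. S2-C6 drops to a single bond. N1 and O4 carry no formal charge on this side.

That settles the drawing. To follow the path I fix my terms. The setting, unless another is named: electronic energy, B3LYP-D3(BJ)/def2-SVP, the gas phase, with a barrier measured from the complex of the two partners. Also, by bond order is meant the Wiberg bond order in the IAO basis.

I take the atoms of the two new bonds. How far apart do C3 and S2 stand near the start of the stretch in which the bonds change, and O4 and C6? Once 2% of the stretch of the path in which the bonds change lies behind, the electronic energy at B3LYP-D3(BJ)/def2-SVP in the gas phase has come to 0.3 kcal/mol above the complex of the two partners; C3-S2 measures 2.84 Å (bond order 0.11), O4-C6 measures 2.34 Å (0.17).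

Where does the transition state lie? The transition state is reached at 35% of the stretch of the path in which the bonds change.

How high does it stand? The calculation gives a barrier that comes to 1.4 kcal/mol in electronic energy above the complex of the two partners at B3LYP-D3(BJ)/def2-SVP in the gas phase. Beside it stands a barrier that comes to 2.0 kcal/mol in electronic energy above the complex of the two partners at ωB97M-V/def2-TZVP//B3LYP-D3(BJ)/def2-SVP in the gas phase.

Is this transition state early or late? Early or late is judged here by the bond orders: on average the two forming bonds have come 30% of their way at the transition state (early under 40%, late over 60%), which makes it early; the place on the way, in per cent of the stretch, is a second measure. The path has a single stage.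

I go on to C3-S2 and O4-C6 once more. How long are they near the close of the stretch? Once 97% of the stretch of the path in which the bonds change lies behind, the electronic energy at B3LYP-D3(BJ)/def2-SVP in the gas phase has come to 13.8 kcal/mol below the complex of the two partners; C3-S2 measures 1.97 Å (bond order 0.85), O4-C6 measures 1.47 Å (0.91).

One more check: at 97% of that stretch the path is not yet at its end: the energy there lies 3.2 kcal/mol above the minimum at the product end of the path. I write down a reaction energy that comes to -17.0 kcal/mol in electronic energy between the minima at the two ends of the path at B3LYP-D3(BJ)/def2-SVP in the gas phase.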